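In `CCO[CH2:3][C:4][N:2](C)C>>CCO/[CH:3]=[CH:4]/[N:2](C)C`, the bond H3-C4 has to be made and the bond H3-C3 has to be broken. As drawn, from left to right, this step is a 1,2-shift of hydrogen in a singlet carbene. The reactant is a short open chain. An ethyl group sits on an oxygen, that oxygen is bonded to C3, C3 is bonded to C4, and C4 is bonded to N2, which carries two methyl groups. C3 is a methylene carbon: besides the oxygen and C4 it carries two hydrogens, and H3 is one of them. C4 is the carbene carbon. It has two bonded neighbours, C3 and N2, and carries no hydrogen of its own. The nitrogen therefore stands directly on the carbene carbon, while the ethoxy oxygen stands on the neighbouring carbon, one atom away. The atom on the move is H3, and the two carbons it connects are already bonded to each other: it leaves C3 and arrives on C4, one bond along the chain. The second hydrogen on C3 stays where it is. The ethoxy oxygen stays on C3 and N2 stays on C4, and the ethyl group and the two methyl groups take part in no bond that changes. Neither structure carries a formal charge on any atom, and the two are isomers. New in the product are the bond H3-C4 and a double bond, as C3-C4 rises to a double bond: C3 now bears the ethoxy oxygen and one hydrogen, C4 bears N2 and the former H3, and as drawn the ethoxy and dimethylamino groups stand on opposite sides of that double bond. Gas phase, electronic energies, barriers from the reactant at its lowest located minimum; the geometries come from B3LYP-D3(BJ)/def2-SVP. -0.6 kcal/mol: by so much this step's barrier moves from B3LYP/def2-SVP, 28.3 kcal/mol, to B3LYP-D3(BJ)/def2-SVP, 27.7 kcal/mol. The class's own record, 117 steps computed alike: a median move of +0.3 kcal/mol, eight of ten from 0.0 kcal/mol to +1.3 kcal/mol: this step lies under the lower end of that span. The class's median move, +0.3 kcal/mol, is small: what counts on a next step of this class computed alike is the allowance: the barrier at B3LYP/def2-SVP with the median added came within 1.0 kcal/mol of the barrier at B3LYP-D3(BJ)/def2-SVP in eight of ten or more of these steps. This step's own sum, 28.6 kcal/mol, misses its barrier at B3LYP-D3(BJ)/def2-SVP by 0.9 kcal/mol: within the allowance; that allowance is the span's longer side: a step can lie beyond the nearer end of the span and within the allowance; without the median added the miss is 0.6 kcal/mol; this step is itself among the 117 steps counted.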